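Let us put on the board what the forecaster could see: the reactant `[CH2:7]=[CH:1][O:6][CH2:2]/[CH:9]=[CH:5]/OC`, the product `C=C[C@@H](CC=O)OC`, the list of bonds that change, and the fact that the transition state in question is the boat with a ring of six reacting atoms. What it could not see is any number of the calculation.

We read the drawing ourselves. The vinyl group sits on O6 through C1, with C7 as its outer carbon. O6 is tied to the methylene carbon C2, then comes C9, then C5, and C5 carries the methoxy group. C7-C5 forms. O6-C2 breaks. C1-O6 rises to a double bond, and so does C2-C9. C7-C1 drops to a single bond, as does C9-C5. C5 ends up with four different neighbours, so a configured centre appears in the product.

Now the forecaster's line of thought. The forecaster reasoned that the methoxy group on C5 would stabilize positive or radical character growing on the allyl part as the carbon-oxygen bond stretches. It expected this to leave the bond-forming side open and to take something off the barrier. The forecaster thought that the boat should cost extra against the chair. It would therefore start from an unsubstituted chair value, add the boat penalty and subtract a correction for the methoxy group. For the geometry, the forecaster expected the breaking bond to be clearly stretched and the forming bond to be still long. The forecaster judged that the bond orders would be roughly midway, so it guessed a central transition state.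

We turn to the saddle point, and the calculation gives C7-C5 at 2.52 Å and O6-C2 at 2.10 Å at the transition state. For scale, the path has O6-C2 measuring 1.43 Å at the reactant end of the path and C7-C5 measuring 1.54 Å at the product end of the path. How far have the two bonds come? One convention: by bond order is meant the Wiberg bond order in the IAO basis, by charge the IAO charge, at B3LYP-D3(BJ)/def2-SVP. The calculation finds O6-C2 with a bond order of 0.29 at the transition state and C7-C5 with a bond order of 0.26. Counted as progress, O6-C2 has covered 69% of the way to its product bond order, while C7-C5 has covered 26% of the way to its product bond order. As for the sequence, along the path O6-C2 changes before C7-C5, and the path runs in one stage. The calculation also says that on average the two forming and breaking bonds stand at 47% of their change in bond order at the transition state.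

What happens on the oxygen meanwhile? The calculation puts -0.33 e on O6 at the reactant end of the path and then -0.45 e on O6 at the transition state. On the methoxy-bearing carbon it gives 0.07 e on C5 at the reactant end of the path and 0.13 e on C5 at the transition state.

Only now do we need an energy, and for that another convention: the level is ωB97M-V/def2-TZVP//B3LYP-D3(BJ)/def2-SVP in the gas phase and the energies are given in electronic energy, unless something else is named; a barrier is counted from the reactant at its lowest located minimum. The path computed for this step runs through the boat saddle point. The calculation gives a barrier of 36.9 kcal/mol in electronic energy above the reactant at its lowest located minimum at ωB97M-V/def2-TZVP//B3LYP-D3(BJ)/def2-SVP in the gas phase. The functionals spread around that value: the same saddle point gives a barrier in electronic energy above the reactant at its lowest located minimum in the gas phase of 30.2 kcal/mol at B3LYP-D3(BJ)/def2-SVP, 28.5 kcal/mol at B3LYP-D3(BJ)/def2-TZVP, 40.4 kcal/mol at M06-2X/def2-SVP, 32.9 kcal/mol at PBE0-D3(BJ)/def2-TZVP and 36.9 kcal/mol at ωB97M-V/def2-TZVP. The step as a whole comes with a reaction energy of -12.6 kcal/mol in electronic energy between the separate, relaxed molecules of the two sides at ωB97M-V/def2-TZVP//B3LYP-D3(BJ)/def2-SVP in the gas phase.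

Then we go through the guesses item by item. On the height of the climb: the blind forecast of 33.0 kcal/mol for the barrier in electronic energy above the reactant at its lowest located minimum at ωB97M-V/def2-TZVP//B3LYP-D3(BJ)/def2-SVP in the gas phase came out 3.9 kcal/mol too low. On the new carbon-carbon contact: the blind forecast of 2.30 Å for C7-C5 at the transition state came out 0.22 Å too short. On the carbon-oxygen bond: the forecast of 1.95 Å for O6-C2 came out 0.15 Å too short, which counts as a hit. On where the saddle point lies along the path: the blind forecast that the transition state would be central holds: the saddle point is central.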